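Take a look with me at the step on the board: `O=c1o[cH:3][cH:4][cH:2][cH:5]1.O=[N+]([O-])c1ccc([C:6]#[CH:8])cc1>>O=C1O[C@@H:3]2[CH:4]=[CH:2][C@H:5]1[CH:8]=[C:6]2c1ccc([N+](=O)[O-])cc1`. With nothing but these structures in front of it, the forecaster thought that the four ring carbons C3, C4, C2 and C5 would act as the diene and that the triple bond would act as the dienophile. The step drawn here, read from left to right, is a Diels-Alder reaction of a 2-pyrone with an alkyne. Partner A is `O=c1[cH:5][cH:2][cH:4][cH:3]o1`, which bears C2, C3, C4 and C5, and partner B is `[CH:8]#[C:6]c1ccc([N+](=O)[O-])cc1`, which bears C6 and C8.

What can you read off the drawing alone? C3 is bonded to the ring oxygen, and C5 is bonded to the carbonyl carbon. C6 carries the nitrophenyl ring, while C8 is the terminal carbon of the alkyne. Two bonds must form, C5-C8 and C3-C6. The drawn product also has a double bond between C2 and C4 and a double bond between C6 and C8.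

How high should the barrier be? The forecaster judged partner A moderately electron-poor because of its ring oxygen and carbonyl. It thought partner B electron-poor because of the nitrophenyl group. It expected no strong pairing of donor and acceptor to pull the barrier down, and it reasoned that an alkyne should need a bit more than a simple alkene partner.

And the two new bonds? The forecaster mistakenly reasoned that C3 would be the nucleophilic end of partner A and that C5 would be its electrophilic end, when in this pyrone C5 is the nucleophilic end and C3 the electrophilic one. It expected C8 to be the electrophilic end of partner B and C6 to be the less electrophilic one. Having reversed the ends of partner A, the forecaster wrongly judged the pairing of C3 with C6 and of C5 with C8 mismatched, and it expected that supposed mismatch to keep the transition state fairly synchronous. It expected the slim terminal carbon C8 to let C5-C8 come out somewhat shorter than C3-C6. The forecaster concluded that the transition state would be central, since both bonds should still be long and the alkyne only partly bent.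

Now turn to the calculation. What follows is electronic energy at PBE0-D3(BJ)/def2-TZVP on geometries from B3LYP-D3(BJ)/def2-SVP in the gas phase wherever nothing else is named, with each barrier counted from the separated molecules. Is there a single saddle point to climb? The transition state carries a single imaginary frequency of 490i cm-1, and the path has a single stage.

What does the climb cost each partner? Split it up, and the 19.4 kcal/mol of electronic energy to distort partner A, the 13.7 kcal/mol of electronic energy to distort partner B and the electronic interaction energy of -14.4 kcal/mol between them add up to the barrier of 18.7 kcal/mol in electronic energy above the separated molecules at B3LYP-D3(BJ)/def2-SVP in the gas phase. The climb to keep in mind is an 18.0 kcal/mol barrier in electronic energy above the separated molecules at PBE0-D3(BJ)/def2-TZVP//B3LYP-D3(BJ)/def2-SVP in the gas phase. The blind forecast of 26.0 kcal/mol for the barrier in electronic energy above the separated molecules at PBE0-D3(BJ)/def2-TZVP//B3LYP-D3(BJ)/def2-SVP in the gas phase came out 8.0 kcal/mol too high. On the far side of the saddle point lies a reaction energy of -41.6 kcal/mol in electronic energy between the separate, relaxed molecules of the two sides at PBE0-D3(BJ)/def2-TZVP//B3LYP-D3(BJ)/def2-SVP in the gas phase.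

Where do the new bonds stand at the saddle point? The optimised structure has a C5-C8 distance of 2.07 Å at the transition state. The forecast of 2.15 Å for C5-C8 came out 0.08 Å too long, which counts as a hit. The other new bond shows a C3-C6 distance of 2.36 Å. The forecast of 2.30 Å for C3-C6 came out 0.06 Å too short, which counts as a hit. For scale, the path ends with a C5-C8 distance of 1.52 Å at the product end of the path and a C3-C6 distance of 1.53 Å.

So how far have the bonds come? By bond order is meant the Wiberg bond order in the IAO basis, by charge the IAO charge, at B3LYP-D3(BJ)/def2-SVP. The new bonds show a bond order of 0.42 for C5-C8 at the transition state and a bond order of 0.26 for C3-C6. Among the bonds already present, you find a bond order of 2.38 for C8-C6, a bond order of 1.45 for C2-C4 and a bond order of 1.41 for C4-C3. Next, progress: C5-C8 has made 43% of its change in bond order, and C3-C6 has made 27% of its change in bond order. The two forming bonds have made 35% of their change in bond order on average. The blind forecast that the transition state would be central does not hold: the transition state is early.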